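On seeing `CO[C:5]1=[CH:7][C@H:9](OC(C)=O)[C:6]1=O>>CO[C:5](/[CH:7]=[CH:9]\OC(C)=O)=[C:6]=O`, the forecaster thought of what the two substituents would do to the opening of the ring. The starting material is a four-membered ring. It carries a methoxy group on C5 and an acetoxy group on the saturated carbon C9, and C6 is the ketone carbon. Across the drawing, C6-C9 breaks, C5-C7 drops to a single bond, C7-C9 rises to a double bond and C6-C5 rises to a double bond. The step drawn here, read from left to right, is an electrocyclic ring opening of a cyclobutenone to a vinylketene.

The forecaster reasoned that the barrier would be a contest between the gain from opening the ring and the cost of twisting it open. The forecaster supposed that the methoxy group on C5 would act as a donor and steady the growing ketene a little, which is probably mistaken, since an oxygen donor on that carbon tends to destabilise a ketene. The acetoxy group on C9 was expected to prefer swinging outward, since its lone pairs would repel the electron-rich end of the opening bond. The forecaster inferred from the cis placing in the product that the group would have to swing inward on this path. That inward turn should add a cost of its own and work against both the supposed methoxy help and the gain from opening the ring. The forecaster concluded that the barrier would sit somewhat above that of the bare ring. It judged that the new double bonds would be only partly formed at the transition state. It also reasoned that the carbonyl group would let the ring open with C6-C9 only moderately extended. The transition state should therefore be central.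

Turning to the energy of the step, barriers are counted from the reactant at its lowest located minimum; unless something else is named they are given in electronic energy, in the gas phase, at ωB97M-V/def2-TZVP//B3LYP-D3(BJ)/def2-SVP. The calculation gives a 42.0 kcal/mol barrier in electronic energy above the reactant at its lowest located minimum at ωB97M-V/def2-TZVP//B3LYP-D3(BJ)/def2-SVP in the gas phase. The blind forecast of 30.0 kcal/mol for the barrier in electronic energy above the reactant at its lowest located minimum at ωB97M-V/def2-TZVP//B3LYP-D3(BJ)/def2-SVP in the gas phase came out 12.0 kcal/mol too low. The whole step comes with a 10.5 kcal/mol reaction energy in electronic energy between the separate, relaxed molecules of the two sides at ωB97M-V/def2-TZVP//B3LYP-D3(BJ)/def2-SVP in the gas phase.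

Now for the saddle point itself. It carries a single imaginary frequency of 588i cm-1, and the path has a single stage. The optimised structures put a C6-C9 distance of 1.56 Å at the reactant end of the path beside a C6-C9 distance of 2.23 Å at the transition state. The forecast of 2.10 Å for C6-C9 came out 0.13 Å too short, which counts as a hit.

For the bonding, bond orders are Wiberg bond orders in the IAO basis and charges are IAO charges, at B3LYP-D3(BJ)/def2-SVP. On the breaking bond, the structure has C6-C9 with a bond order of 0.35 at the transition state, and C6-C9 stands at 66% of its change in bond order. Around the rest of the ring stand C6-C5 with a bond order of 1.29, C7-C9 with a bond order of 1.37 and C5-C7 with a bond order of 1.33. The blind forecast that the transition state would be central does not hold: this is a late transition state.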